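`[H]/N=[C:2]1/C[C:7]1(C)[CH3:4].N[CH:5]=[O:9]`

The question is how far the barrier of this step differs between two kinds of calculation on one set of geometries, where the step stands in its class, and what to allow for on a next step of that class. An imine group sits on C2 and two methyl groups, one of them the C4 methyl, sit on C7 in the three-membered carbon ring of `[H]/N=[C:2]1/C[C:7]1(C)[CH3:4]`; C2 and C7 are ring neighbours, and a methylene group is the third ring member. The carbonyl carbon C5 of `N[CH:5]=[O:9]` bears an amino group and a hydrogen. The product as drawn is `[H]/N=[C:2](/C[C:7](C)=[CH2:4])[CH:5](N)[OH:9]`. The steps of one class all share one pattern of changing bonds between the same elements; in this step a carbon-carbon bond forms, a hydrogen-oxygen bond forms, a carbon-carbon bond breaks, a carbon-hydrogen bond breaks, a carbon-carbon single bond becomes a double bond and a carbon-oxygen double bond becomes a single bond; the members are steps that start from two molecules, taken from a public data set and computed anew. The class takes in which changing bonds share an atom and leaves out all else in a structure; in size the members go up to 10 non-hydrogen atoms. The new C2-C5 bond joins the imine carbon to the carbonyl carbon of the formamide. The C7-C2 bond of the ring breaks. The C4-H4 bond breaks and the H4-O9 bond forms. The C7-C4 bond rises to a double bond and the C5-O9 bond drops to a single bond. The reacting atoms C2, C5, O9, H4, C4 and C7 form a ring of six atoms at the saddle point. The product is an open chain: C2 now bears C5 beside its imine group, C5 bears a hydroxyl group on O9 beside its amino group, and C7 carries a terminal methylene group, C4. Gas phase, electronic energies, barriers from the separated molecules; the geometries come from B3LYP-D3(BJ)/def2-SVP. 55.8 kcal/mol at B3LYP-D3(BJ)/def2-SVP, 65.4 kcal/mol at ωB97M-V/def2-TZVP: this step's barrier moves by +9.6 kcal/mol between the two. In its class, 48 steps computed alike, the same change comes to +9.4 kcal/mol in the median and to between +6.9 kcal/mol and +11.7 kcal/mol in eight of ten: this step lies inside that span. For a next step of this class computed alike, add the class's median to its barrier at B3LYP-D3(BJ)/def2-SVP and allow 2.5 kcal/mol either way for the barrier at ωB97M-V/def2-TZVP: it held in eight of ten or more of these steps. Taken as it is, this step's barrier at B3LYP-D3(BJ)/def2-SVP misses the one at ωB97M-V/def2-TZVP by 9.6 kcal/mol; the sum with the median, 65.2 kcal/mol, is 0.2 kcal/mol off, within the allowance. This step belongs to the 48 steps counted.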